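The bonds to be made and broken are read from the reaction as drawn, `C1C[N+:7]([O-:4])=[CH:3]C1.C1COC([C:6]#[CH:1])O1>>C1C[N:7]2[O:4][CH:1]=[C:6](C3OCCO3)[C@H:3]2C1`. The step drawn here, read from left to right, is a 1,3-dipolar cycloaddition of a nitrone to an alkyne. The nitrone `C1C[N+:7]([O-:4])=[CH:3]C1` is a five-membered ring in which N7 bears a formal positive charge, holds O4 with its formal negative charge, and is double-bonded to C3, a ring carbon with one hydrogen. The alkyne `C1COC([C:6]#[CH:1])O1` has a terminal triple bond: C1 bears the hydrogen, and C6 bears a dioxolane ring, attached through the ring carbon between its two oxygen atoms. Two bonds form: C3-C6 joins the nitrone carbon to the substituted alkyne carbon, and O4-C1 joins the nitrone oxygen to the terminal alkyne carbon. C3-N7 drops to a single bond, and C6-C1 drops to a double bond. The product `[CH:1]1=[C:6](C2OCCO2)[C@H:3]2CCC[N:7]2[O:4]1` holds a new five-membered ring through N7, O4, C1, C6 and C3, fused to the old ring at N7 and C3. N7 and O4 carry no formal charge there, and C3 is a stereocentre bearing one hydrogen. Barriers from the complex of the two partners, in electronic energy, in the gas phase, on geometries optimised at B3LYP-D3(BJ)/def2-SVP. From B3LYP-D3(BJ)/def2-SVP to B3LYP-D3(BJ)/def2-TZVP this step's barrier goes from 14.6 kcal/mol to 17.2 kcal/mol: by +2.6 kcal/mol. Its class, 55 steps computed alike, has a median of +1.9 kcal/mol for that change, with eight of ten from +1.3 kcal/mol to +2.7 kcal/mol: this step lies inside that span. The class's median added to the barrier at B3LYP-D3(BJ)/def2-SVP estimates the barrier at B3LYP-D3(BJ)/def2-TZVP for a next step computed alike, 0.8 kcal/mol being the allowance: of the steps counted, eight of ten or more bear that out. Taken as it is, this step's barrier at B3LYP-D3(BJ)/def2-SVP misses the one at B3LYP-D3(BJ)/def2-TZVP by 2.6 kcal/mol; the sum with the median, 16.5 kcal/mol, is 0.7 kcal/mol off, within the allowance. This step does not belong to the 55 steps counted.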